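The ring of five atoms in which the bonds change can be read off `CC/[CH:6]=[N+:1](/C)[CH2-:9].CC[C:8]#[C:5]C>>CC[C@@H:6]1[N:1](C)[CH2:9][C:5](C)=[C:8]1CC`: C6, N1 and C9 from `[CH2-:9]/[N+:1](C)=[CH:6]\CC`, C8 and C5 from `C[C:5]#[C:8]CC`. Two bonds form, C6-C8 and C9-C5. C6-N1 drops to a single bond, and C5-C8 drops from a triple to a double bond. What has to be known next is what exactly differs between the two reactions. One group does: the ethyl group on C8 gives way to a hydroxymethyl group in `C[C:5]#[C:8]CO`, and `[CH2-:9]/[N+:1](C)=[CH:6]\CC` stays as it was. So the change stands directly on a reacting atom: C8 belongs to the ring and takes on the new bond C6-C8.

Three things stay open. What does the group do to the barrier? Does the bond at C8 come along differently from the one at C5, at the other end of the triple bond? And what charge sits on C8 at the transition state?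

An energy means something only once its terms are fixed. Here the level is ωB97M-V/def2-TZVP//B3LYP-D3(BJ)/def2-SVP in the gas phase, energies are told in electronic energy and a barrier is measured from the separated molecules, save where something else is named. Now the barrier itself: from the ethyl member to the hydroxymethyl member the barrier in electronic energy above the separated molecules at ωB97M-V/def2-TZVP//B3LYP-D3(BJ)/def2-SVP in the gas phase goes down by 2.8 kcal/mol, from 5.0 kcal/mol to 2.2 kcal/mol.

A barrier alone leaves the saddle point unseen, and each member has to be looked at in turn. Bond orders are Wiberg bond orders in the IAO basis and charges are IAO charges, at B3LYP-D3(BJ)/def2-SVP. The bond to ask about at once is C6-C8, on the atom that carries the changed group, and then C9-C5. How do they stand against each other in the ethyl member? At the transition state of the ethyl member, C9-C5 and C6-C8 are about equally far along. And in the hydroxymethyl member? At the transition state of the hydroxymethyl member, C9-C5 and C6-C8 are about equally far along. Where on the path do the two saddle points lie? The transition state is early in both members.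

Member against member, the two members are about the same in the share of its change in bond order that C6-C8 has made, the share of its change in bond order that C9-C5 has made, the charge on C6, the charge on C9 and the charge on C5, all at the transition state. C8 stands outside that comparison and has to be taken by itself: the optimised structures carry -0.11 e on C8 at the transition state of the ethyl member and -0.13 e on C8 at the transition state of the hydroxymethyl member.

Where does the step end? The reaction energy in electronic energy between the separate, relaxed molecules of the two sides at ωB97M-V/def2-TZVP//B3LYP-D3(BJ)/def2-SVP in the gas phase for the ethyl member, -84.3 kcal/mol, and that for the hydroxymethyl member, -84.5 kcal/mol, are about the same.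

One question remains, and it concerns the method that supplied the geometries: what does it give for the pair? The barrier in electronic energy above the separated molecules at B3LYP-D3(BJ)/def2-SVP in the gas phase for the ethyl member, 1.9 kcal/mol, is higher than that for the hydroxymethyl member, -0.8 kcal/mol.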